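`CC(C)(C)[C:1]#[N+:4][N-:6]C.C[N:8]=[CH2:2]`

Five atoms make up the ring in which the bonds change: C1, N4 and N6 come from one reactant, C2 and N8 from the other. The step as drawn is `CC(C)(C)[C:1]#[N+:4][N-:6]C.C[N:8]=[CH2:2]>>CC(C)(C)[C:1]1=[N:4][N:6](C)[CH2:2][N:8]1C`. The step drawn here, read from left to right, is a 1,3-dipolar cycloaddition of a nitrile imine to an imine. In `C[N-:6][N+:4]#[C:1]C(C)(C)C`, C1 carries the tert-butyl group and is joined to N4, which bears the formal plus charge; N6 bears the formal minus charge and a methyl group. In `[CH2:2]=[N:8]C`, N8 carries a methyl group and C2 is a methylene end. Two bonds form, C1-N8 and N6-C2. N8-C2 drops to a single bond, and C1-N4 is drawn as a double bond in the product. How high is the saddle point on the way to this ring? And what becomes of that height as one kind of energy replaces another?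

What follows is electronic energy at ωB97M-V/def2-TZVP on geometries from B3LYP-D3(BJ)/def2-SVP in the gas phase, with each barrier counted from the separated molecules, wherever nothing else is named. For the bare electronic energy, the calculation finds a barrier that comes to 2.6 kcal/mol above the separated molecules, in electronic energy at ωB97M-V/def2-TZVP//B3LYP-D3(BJ)/def2-SVP in the gas phase. The next kind of energy brings in the zero-point term, and here the saddle point stands at a barrier that comes to 4.0 kcal/mol above the separated molecules, in electronic energy with zero-point energy at ωB97M-V/def2-TZVP//B3LYP-D3(BJ)/def2-SVP in the gas phase. Enthalpy comes next, with a barrier that comes to 3.3 kcal/mol above the separated molecules, in enthalpy at ωB97M-V/def2-TZVP//B3LYP-D3(BJ)/def2-SVP in the gas phase. Set against the bare electronic energy, the barrier, counted from the separated molecules, moves by 0.7 kcal/mol when enthalpy takes the place of electronic energy at B3LYP-D3(BJ)/def2-SVP in the gas phase: the two values count as about the same. The step to free energy brings a barrier that comes to 17.0 kcal/mol above the separated molecules, in free energy (harmonic, 1 atm) at ωB97M-V/def2-TZVP//B3LYP-D3(BJ)/def2-SVP in the gas phase. Seen from the electronic energy, the barrier, counted from the separated molecules, rises by 14.4 kcal/mol when free energy (harmonic, 1 atm) takes the place of electronic energy at B3LYP-D3(BJ)/def2-SVP in the gas phase.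

The vibrations can also be treated differently. The treatment after Grimme gives each vibration an entropy between that of a harmonic oscillator and that of a free rotor, the softer the vibration the closer to the rotor, and it leaves zero-point energy and enthalpy harmonic. This treatment yields a barrier that comes to 16.9 kcal/mol above the separated molecules, in free energy (low modes after Grimme, 1 atm) at ωB97M-V/def2-TZVP//B3LYP-D3(BJ)/def2-SVP in the gas phase. The standard state is the remaining choice, and its change brings a barrier that comes to 15.1 kcal/mol above the separated molecules, in free energy (harmonic, 1 M) at ωB97M-V/def2-TZVP//B3LYP-D3(BJ)/def2-SVP in the gas phase. With both choices made, the calculation arrives at a barrier that comes to 15.0 kcal/mol above the separated molecules, in free energy (low modes after Grimme, 1 M) at ωB97M-V/def2-TZVP//B3LYP-D3(BJ)/def2-SVP in the gas phase.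

Where does the step lead? It ends in `C[N:6]1[CH2:2][N:8](C)[C:1](C(C)(C)C)=[N:4]1`, a five-membered ring in which C1 bears the tert-butyl group and both N6 and N8 bear methyl groups. The step has a reaction energy that comes to -59.5 kcal/mol between the minima at the two ends of the path, in electronic energy at ωB97M-V/def2-TZVP//B3LYP-D3(BJ)/def2-SVP in the gas phase. The step also shows a reaction energy that comes to -53.8 kcal/mol between the minima at the two ends of the path, in electronic energy at B3LYP-D3(BJ)/def2-SVP in the gas phase.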